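Bonds to make and break, read from `Fc1ccc([C:6]#[N+:3][CH2-:9])cc1.N#CC[N:5]=[CH2:7]>>N#CC[N:5]1[CH2:9][N:3]=[C:6](c2ccc(F)cc2)[CH2:7]1`: C6-C7 and C9-N5 form, and C7-N5 drops to a single bond. As drawn, from left to right, this step is a 1,3-dipolar cycloaddition of a nitrile ylide to an imine.

Two molecules stand on the left. The nitrile ylide is a short chain of three heavy atoms, C6, N3 and C9, with N3 in the middle. N3 carries a formal positive charge and is triple-bonded to C6 as drawn. C9 is a methylene carbon with two hydrogens and a formal negative charge, and it is singly bonded to N3. C6 has no hydrogen; its other substituent is a phenyl ring with fluorine para to C6.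

The imine is a small neutral molecule. C7 is its methylene end, with two hydrogens, and it is double-bonded to N5. The other substituent on N5 is a cyanomethyl group, a methylene carbon joined to a cyano group.

One molecule stands on the right, neutral and with no formal charges. Its five-membered ring runs N5, C9, N3, C6, C7 and back to N5, which makes three carbons and two nitrogens in the ring. The one double bond in that ring joins N3 and C6, the same pair of atoms that shared the triple bond in the ylide. N3 has no substituent outside the ring, while N5 has the cyanomethyl group as its third bond partner.

Electronic energies in the gas phase are used throughout; the geometries come from B3LYP-D3(BJ)/def2-SVP and stay the same at both levels; reaction energies are differences between the separate, relaxed molecules of the two sides. This step's reaction energy is -66.2 kcal/mol at B3LYP-D3(BJ)/def2-SVP and -70.5 kcal/mol at ωB97M-V/def2-TZVP: the reaction energy shifts by -4.3 kcal/mol. Over 45 counted steps of this class, the shift has its median at -4.8 kcal/mol; -5.6 kcal/mol to -3.9 kcal/mol holds eight of ten; this step, one of those counted, lies inside that span. For a further step in this class, take 4.8 kcal/mol off its reaction energy at B3LYP-D3(BJ)/def2-SVP to estimate the one at ωB97M-V/def2-TZVP, allowing 0.9 kcal/mol (how far that span reaches from its median); the margin tells how well the one level can stand in for the other in this class, not how accurate either is. This step by the rule: -66.2 kcal/mol less 4.8 kcal/mol comes to -71.0 kcal/mol, where ωB97M-V/def2-TZVP gives -70.5 kcal/mol; the two values lie 0.5 kcal/mol apart, inside the margin.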